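A: In `C/[CH:9]=[CH:1]/[CH+]/[CH:5]=[CH:6]/F>>C[C@@H:9]1[CH+:1]C=[CH:5][C@H:6]1F` the one bond to make is C9-C6, and no bond breaks. C9-C1 drops to a single bond, and so does C5-C6, while the bond between the central carbon and C5 rises to a double bond.

B: What sits on the reacting atoms?

A: C9 carries the methyl group and C6 carries the fluorine. The formal charge is drawn on the central carbon on the left and on C1 on the right.

B: And the ring?

A: The product has a five-membered ring.

A: The step drawn here, read from left to right, is a 4 pi electrocyclic ring closure of a pentadienyl cation.

B: Does the closure pass through an intermediate?

A: The path has a single stage.

B: How close do the two ends come at the saddle point?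

A: The optimised structure has a C9-C6 distance of 2.06 Å at the transition state, and the closed ring has a C9-C6 distance of 1.56 Å at the product end of the path. For the electrons, the charges are IAO charges and the bond orders are of Wiberg's kind, in the IAO basis, at B3LYP-D3(BJ)/def2-SVP.

B: How much bonding has the new link taken on there, and what remains in the two old double bonds?

A: The saddle point has C9-C6 with a bond order of 0.44 at the transition state, beside C9-C1 with a bond order of 1.33 and C5-C6 with a bond order of 1.28.

B: Where does that place it on the path?

A: C9-C6 stands at 43% of its change in bond order, and this is a central transition state.

B: Which end of the new bond carries the positive charge, and what happens to it on the way?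

A: On the methyl end, the path runs from a charge of 0.05 e on C9 at the reactant end of the path to a charge of -0.04 e on C9 at the transition state. On the fluorine end, it runs from a charge of 0.30 e on C6 at the reactant end of the path to a charge of 0.24 e on C6 at the transition state.

B: How high is the barrier?

A: Let me fix the terms: what follows is electronic energy at M06-2X/def2-TZVP on geometries from B3LYP-D3(BJ)/def2-SVP in the gas phase wherever nothing else is named, with each barrier counted from the reactant at its lowest located minimum. The closure costs a 16.5 kcal/mol barrier in electronic energy above the reactant at its lowest located minimum at M06-2X/def2-TZVP//B3LYP-D3(BJ)/def2-SVP in the gas phase.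

B: What does a polar continuum do to that?

A: Going from the gas phase to the SMD (solvation model based on density) continuum model of acetonitrile at B3LYP-D3(BJ)/def2-SVP, in electronic energy, lowers the barrier, counted from the reactant at its lowest located minimum, by 3.7 kcal/mol.

B: And where does the step end?

A: The calculation finds a reaction energy in electronic energy between the separate, relaxed molecules of the two sides at M06-2X/def2-TZVP//B3LYP-D3(BJ)/def2-SVP in the gas phase that comes to 5.5 kcal/mol.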